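I start with what is drawn. The diene is `C[C:8]1=[CH:9][CH:7]=[CH:6]C1`, a five-membered ring with one methylene carbon. Its diene carbons run C8, C9, C7, C6. C8 carries a methyl group. C6 carries only hydrogen. The other molecule is `[CH2:5]=[CH:4]C(N)=O`. Its alkene is C4-C5. C4 bears the primary amide group. C5 is a plain methylene end.

Now the product, `C[C@@:8]12[CH:9]=[CH:7][C@@H:6]([CH2:5][C@H:4]1C(N)=O)C2`. I trace the labels. C8-C4 forms. C6-C5 forms. That puts the methyl-bearing carbon next to the amide-bearing carbon. C9-C7 rises to a double bond. C8-C9 drops to a single bond. C7-C6 drops to a single bond. C4-C5 drops to a single bond. The methylene of the old ring ends up as a bridge between C8 and C6, so the product is bicyclic.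

At the saddle point the reacting atoms form a ring of six atoms. The approach is endo. The diene is s-cis, as its ring dictates.

The geometries come from B3LYP-D3(BJ)/def2-SVP: the saddle point and the minima on both sides were optimised there. Every other level is a single point on those structures.

Now I need energies, and a convention comes with them: what follows is electronic energy at B3LYP-D3(BJ)/def2-SVP in the gas phase wherever nothing else is named, with each barrier counted from the separated molecules. How high is the climb at the geometry's own level? The optimised structures yield a 6.4 kcal/mol barrier in electronic energy above the separated molecules at B3LYP-D3(BJ)/def2-SVP in the gas phase. What does the reaction release? I find a reaction energy of -27.7 kcal/mol in electronic energy between the separate, relaxed molecules of the two sides at B3LYP-D3(BJ)/def2-SVP in the gas phase.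

Next question: what does another basis set with the same functional say? The single points come out with a 6.2 kcal/mol barrier in electronic energy above the separated molecules at B3LYP-D3(BJ)/6-31G(d)//B3LYP-D3(BJ)/def2-SVP in the gas phase. As for the shift, in electronic energy in the gas phase, the change from B3LYP-D3(BJ)/def2-SVP to B3LYP-D3(BJ)/6-31G(d)//B3LYP-D3(BJ)/def2-SVP moves the barrier, counted from the separated molecules, by 0.2 kcal/mol, which counts as about the same. The two sides are separated by a reaction energy of -27.7 kcal/mol in electronic energy between the separate, relaxed molecules of the two sides at B3LYP-D3(BJ)/6-31G(d)//B3LYP-D3(BJ)/def2-SVP in the gas phase.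

Last level, where both functional and basis set are different. What barrier does it put on this saddle point? The answer is a 12.4 kcal/mol barrier in electronic energy above the separated molecules at ωB97X-D/6-311+G(d,p)//B3LYP-D3(BJ)/def2-SVP in the gas phase. For the whole step it has a reaction energy of -29.8 kcal/mol in electronic energy between the separate, relaxed molecules of the two sides at ωB97X-D/6-311+G(d,p)//B3LYP-D3(BJ)/def2-SVP in the gas phase. Against the geometry's own level, in electronic energy in the gas phase, the change from B3LYP-D3(BJ)/def2-SVP to ωB97X-D/6-311+G(d,p)//B3LYP-D3(BJ)/def2-SVP raises the barrier, counted from the separated molecules, by 6.0 kcal/mol.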